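`Fc1ccc([C:6]([CH:2]=[CH2:3])=[CH2:5])cc1.C[C:8]#[C:1]C#N>>C[C:8]1=[C:1](C#N)[CH2:3][CH:2]=[C:6](c2ccc(F)cc2)[CH2:5]1`

`CC[C:6]([CH:2]=[CH2:3])=[CH2:5].C[C:8]#[C:1]C#N>>CC[C:6]1=[CH:2][CH2:3][C:1](C#N)=[C:8](C)[CH2:5]1`

Read from left to right, both reactions drawn here are of one class: each is a Diels-Alder reaction with an alkyne as the dienophile.

The single change between the two structures is the group on C6: the 4-fluorophenyl member carries a benzene ring with fluorine at the position opposite its point of attachment, and the ethyl member carries a two-carbon chain. Each of these molecules is a diene, a four-carbon chain running C5, C6, C2, C3, with a double bond at C6-C5 and another at C3-C2. C5 and C3 are its two methylene ends. The partner is the same in both members: an alkyne whose triple bond C1-C8 has a cyano group on C1 and a methyl group on C8. Two bonds form in each reaction, C3-C1 and C5-C8, joining the ends of the diene to the alkyne carbons. None of the bonds is drawn as breaking. C6-C5 and C3-C2 drop to single bonds, C2-C6 rises to a double bond, and C1-C8 stands as a double bond in the product. The changed group sits on C6, an atom that takes part in neither new bond; C6 is directly joined to C5, which does. Each product is a ring of six carbons, C8, C1, C3, C2, C6, C5, with double bonds at C1-C8 and C2-C6. It keeps the methyl group on C8, the cyano group on C1 and the varied group on C6, and C3 and C5 are methylene carbons.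

The barriers are given in electronic energy, in the gas phase; the zero of both barriers is the separated molecules; no lower barrier is named where the two lie within 1.0 kcal/mol; the geometries come from B3LYP-D3(BJ)/def2-SVP for both levels.

At M06-2X/def2-TZVP the barrier is 21.2 kcal/mol for the 4-fluorophenyl member and 22.6 kcal/mol for the ethyl member; the 4-fluorophenyl member's is the lower by 1.4 kcal/mol.

For the 4-fluorophenyl member the barrier at ωB97M-V/def2-TZVP is 21.3 kcal/mol, for the ethyl member it is 22.4 kcal/mol: the 4-fluorophenyl member has the lower barrier, by 1.1 kcal/mol.

From M06-2X/def2-TZVP to ωB97M-V/def2-TZVP the 4-fluorophenyl member's barrier moves by +0.1 kcal/mol and the ethyl member's by -0.2 kcal/mol; with its sign, as the ethyl member's barrier less the 4-fluorophenyl member's, the gap reads +1.4 kcal/mol and then +1.1 kcal/mol: a move of 0.3 kcal/mol.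

For the 248 pairs counted in this class, which 278 reactions make up, the same change of level moves a barrier by 0.4 kcal/mol in the median and a pair's gap by 0.2 kcal/mol, sizes without sign; eight of ten gaps move by 0.4 kcal/mol or less; of the 150 pairs with a called gap at M06-2X/def2-TZVP the order is the same at ωB97M-V/def2-TZVP for 142, the other way round for none and too close to call for 8; this pair is one of those counted.

Turning to a further pair of the class, the gap at ωB97M-V/def2-TZVP is usually found within 0.4 kcal/mol of the gap at M06-2X/def2-TZVP; a barrier by itself moves by 0.4 kcal/mol in the median, at least twice as far as a gap (0.2 kcal/mol); these numbers leave aside how near either level comes to the truth.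

This pair's gap moves by 0.3 kcal/mol, within the allowance of 0.4 kcal/mol; the pair's order holds: the 4-fluorophenyl member has the lower barrier at M06-2X/def2-TZVP and at ωB97M-V/def2-TZVP.

How often such an estimate holds was counted on some computed cases of the class; for further cases it may hold less often.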